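Begin at the reactant end of the path, and write the whole change down as drawn: `O=[N+]([O-])c1cccc([N:7]=[N+:9]=[N-:8])c1.CO[C:3]#[CH:1]>>CO[c:3]1[n:7](-c2cccc([N+](=O)[O-])c2)[n:9][n:8][cH:1]1`. As drawn, from left to right, this step is a 1,3-dipolar cycloaddition of an azide to an alkyne.

Now read the labels with me. In the azide, N7 carries the benzene ring, N9 is the middle nitrogen of the chain with a formal positive charge, and N8 is the terminal nitrogen with a formal negative charge. The benzene ring also carries a nitro group, meta to N7. In the alkyne, C3 carries the methoxy group and C1 carries the hydrogen. N7-N9 and N9-N8 are drawn as double bonds in the azide, and C3-C1 is drawn as a triple bond in the alkyne.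

Now turn to the right-hand side of the reaction. Two bonds form, N7-C3 and N8-C1. Note which end meets which: N7, holding the benzene ring, is joined to C3, holding the methoxy group, and the terminal N8 is joined to C1, which keeps its hydrogen. The drawn product holds a five-membered ring. Going round it, you meet N7, N9, N8, C1 and C3.

Now follow the path with me, from the reactant end towards the product end. For all that comes now, note that here the level is B3LYP-D3(BJ)/def2-SVP in the gas phase, energies are told in electronic energy and a barrier is measured from the complex of the two partners, save where something else is named. For the bonds, bond orders are Wiberg bond orders in the IAO basis.

Put your finger on N7 and C3, and on N8 and C1. 24% of the way along the stretch of the path in which the bonds change, the electronic energy at B3LYP-D3(BJ)/def2-SVP in the gas phase lies 16.4 kcal/mol above the complex of the two partners; N7-C3 measures 2.25 Å (bond order 0.19), N8-C1 measures 2.27 Å (0.22).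

Where does the transition state lie? The transition state lies at 30% of the stretch of the path in which the bonds change.

How high is it? The saddle point comes with a barrier that comes to 16.7 kcal/mol above the complex of the two partners, in electronic energy at B3LYP-D3(BJ)/def2-SVP in the gas phase. Beside it stands a barrier that comes to 20.8 kcal/mol above the complex of the two partners, in electronic energy at ωB97M-V/def2-TZVP//B3LYP-D3(BJ)/def2-SVP in the gas phase.

And how far have the two forming bonds come there? The two forming bonds have made 21% of their change in bond order at the transition state, on average: by that measure (under 40% early, over 60% late) it is early; where it lies on the way, in per cent of the stretch, is another measure. Along the path the bonds change in one stage.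

Go on along the path, and look once more at N7-C3 and N8-C1. 48% of the way along the stretch of the path in which the bonds change, the electronic energy at B3LYP-D3(BJ)/def2-SVP in the gas phase lies 10.7 kcal/mol above the complex of the two partners; N7-C3 measures 2.04 Å (bond order 0.46), N8-C1 measures 1.94 Å (0.59).

Mind you, the point at 48% of that stretch is not the path's end: its energy stands 82.8 kcal/mol above the minimum at the product end of the path. The calculation gives a reaction energy that comes to -72.1 kcal/mol between the minima at the two ends of the path, in electronic energy at B3LYP-D3(BJ)/def2-SVP in the gas phase.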